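The forecaster thought at once of two things: how high the barrier would be and how unevenly the two new bonds would develop. The step in question is `N#C[C:8]1=[CH:4]CC[CH:5]=[CH:6]1.CCOC(=O)[C:9]#[CH:7]>>CCOC(=O)[C:9]1=[CH:7][C@H:5]2CC[C@@H:4]1[C:8](C#N)=[CH:6]2`. The step drawn here, read from left to right, is a Diels-Alder reaction with an alkyne as the dienophile. Turning an acyl group about its bond to the alkyne carbon can give more than one saddle point, and only one of them is given here, so its barrier is not shown to be the lowest; in a check of twelve reactions of ester and ketone alkynes (b3lyp-d3bj with def2-svp, three starts each, one group turned) two or three were found, the next about as high as the lowest on ten. Partner A is `N#C[C:8]1=[CH:4]CC[CH:5]=[CH:6]1`, which bears C4, C5, C6 and C8, and partner B is `[CH:7]#[C:9]C(=O)OCC`, which bears C7 and C9.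

What can be read from the drawing alone? C4 and C5 are the two ends of a diene held in a six-membered ring, with C8 and C6 between them. The cyano group sits on C8 and the ester group sits on C9, while C7 carries a hydrogen. Two bonds form, C4-C9 and C5-C7. C8-C6 rises to a double bond, C4-C8 and C6-C5 drop to single bonds, and the triple bond C9-C7 becomes a double bond.

What could a forecaster make of that, with no calculation at hand? The forecaster reasoned that the ring would keep the diene in its reactive shape and should spare a conformational cost. It argued that the cyano group should draw electron density from the diene, and that the ester group should draw it from the alkyne. Neither partner would then be a good donor toward the other. The forecaster judged that joining C9 to the carbon beside C8 would be somewhat disfavoured. A barrier somewhat above that of an unsubstituted alkene with a cyclic diene was therefore expected.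

And the two new bonds? The forecaster reasoned that C7, the unsubstituted end of the alkyne, should bond more readily than C9, which it mistook for the more electron-poor end (the ester group in fact makes C7 the more electron-poor one). It expected C5-C7 to be the shorter and C4-C9 the longer, and it thought the difference would stay modest because both partners should be electron-poor. The forecaster concluded that forming bonds of that length would place the transition state midway along the path.

Each of these claims needs a number, and the sceptic's questions can now be put in turn. Is there anything to stop at between the two ends of the path? The path runs in one stage.

How high is the climb? A height needs its terms stated. Here the level is ωB97X-D/def2-TZVP//B3LYP-D3(BJ)/def2-SVP in the gas phase, energies are told in electronic energy and a barrier is measured from the separated molecules, save where something else is named. One set of structures, the saddle point and the minima on both sides as optimised at B3LYP-D3(BJ)/def2-SVP, gives a barrier in electronic energy above the separated molecules in the gas phase of 10.0 kcal/mol at B3LYP-D3(BJ)/def2-SVP, 13.7 kcal/mol at M06-2X/6-31G(d), 17.5 kcal/mol at ωB97X-D/6-311+G(d,p), 15.2 kcal/mol at ωB97X-D/def2-SVP and 18.5 kcal/mol at ωB97X-D/def2-TZVP. On the height itself, the blind forecast of 24.0 kcal/mol for the barrier in electronic energy above the separated molecules at ωB97X-D/def2-TZVP//B3LYP-D3(BJ)/def2-SVP in the gas phase proved 5.5 kcal/mol too high.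

And what lies at the far end of the path? The calculation arrives at a -58.2 kcal/mol reaction energy at ωB97X-D/def2-TZVP//B3LYP-D3(BJ)/def2-SVP in the gas phase, in electronic energy, between the separate, relaxed molecules of the two sides.

What does reaching the saddle point cost each partner? The electronic distortion energy of partner A at B3LYP-D3(BJ)/def2-SVP in the gas phase, 17.2 kcal/mol, is larger than that of partner B, 9.8 kcal/mol. Against that cost stands an electronic interaction energy of -16.9 kcal/mol between the two distorted partners at the transition state at B3LYP-D3(BJ)/def2-SVP in the gas phase.

Which pair of frontier orbitals stands closer in energy? The gap from the HOMO of partner B to the LUMO of partner A at B3LYP-D3(BJ)/def2-SVP, 5.9 eV, is larger than the gap from the HOMO of partner A to the LUMO of partner B at B3LYP-D3(BJ)/def2-SVP, 5.2 eV.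

What do the new bonds look like at the saddle point? The optimised structure has C4-C9 at 2.40 Å at the transition state, to be set beside C4-C9 at 1.52 Å at the product end of the path. The blind forecast of 2.31 Å for C4-C9 at the transition state proved 0.09 Å too short, which counts as a hit. At the other end of the alkyne the same structure has C5-C7 at 2.15 Å, against C5-C7 at 1.51 Å at the product end of the path. The blind forecast of 2.17 Å for C5-C7 at the transition state proved 0.02 Å too long, which counts as a hit.

Distance alone leaves the electrons out of the account, so a second measure is wanted. By bond order is meant the Wiberg bond order in the IAO basis, by charge the IAO charge, at B3LYP-D3(BJ)/def2-SVP. Which way does charge run between the partners? Partner A has given up 0.11 e of charge at the transition state, and partner B has taken up 0.11 e of charge at the transition state.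

What of the bonds themselves? In the computed structure the forming bonds stand at a bond order of 0.23 for C4-C9 at the transition state and a bond order of 0.35 for C5-C7. The bonds of the diene and the alkyne show a bond order of 1.27 for C8-C6, a bond order of 1.49 for C6-C5 and a bond order of 2.45 for C9-C7.

How far has each forming bond travelled? C4-C9 has made 23% of its change in bond order, and C5-C7 has made 35% of its change in bond order. On average the two forming bonds stand at 29% of their change in bond order, with a synchronicity of 0.80 at the transition state for the pair. On the place of the saddle point along the path, the blind forecast that the transition state would be central does not hold: the saddle point is early.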